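On seeing `[H]/N=C(/OC)N(C)O` drawn beside `CN(C)O` and `N=C=O`, the forecaster thought of a methyl group handed from an oxygen to a nitrogen inside a small ring. The labelled reaction is `[H]/N=[C:3](/[O:4][CH3:8])[N:7](C)O>>C[N:7](O)[CH3:8].N=[C:3]=[O:4]`. Read off the drawing, the methyl carbon C8 sits on O4 in the reactant and on N7 in the product. The bond C8-N7 forms, C8-O4 breaks and N7-C3 breaks. C3 is bonded to both O4 and N7 in the reactant, so the four atoms C8, O4, C3 and N7 make up a ring of four at the saddle point.

The forecaster reasoned that a methyl transfer within four centres should be costly. It reasoned that the incoming and outgoing atoms would want to stand in line on opposite sides of the carbon, and that a ring of four could not offer that. This, the forecaster argued, should put the barrier above that of a hydrogen shift through a ring of six. Against that, the forecaster judged N7 to be a good nucleophile for a methyl carbon. It also expected O4 to be a good leaving group, since its lone pair would be drawn into the growing double bond to C3. From these opposing points the forecaster concluded on a figure for the barrier.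

For the geometry, the forecaster pictured C8 shared almost evenly between its old and new partner. It expected the new bond to nitrogen to be the slightly longer of the two, since a carbon-nitrogen bond should be longer than a carbon-oxygen bond at the same degree of formation. The forecaster reasoned that making and breaking would be in balance and that the bond from N7 to C3 would be only partly broken, so it expected a central transition state.

Now to the calculation, geometry to begin with. The saddle point shows lengths of 2.15 Å for C8-N7 and 2.09 Å for C8-O4 and 1.51 Å for N7-C3 at the transition state. A word on terms: by bond order is meant the Wiberg bond order in the IAO basis, by charge the IAO charge, at B3LYP-D3(BJ)/def2-SVP on the data set's geometries. Around the methyl carbon the calculation gives a bond order of 0.40 for C8-N7 at the transition state and a bond order of 0.41 for C8-O4. For the other two sides of the ring it gives a bond order of 0.84 for N7-C3 and a bond order of 1.31 for C3-O4. On how far each bond to the methyl carbon has come: C8-N7 stands at 39% of its change in bond order, and C8-O4 stands at 57% of its change in bond order. For the third bond, N7-C3 stands at 24% of its change in bond order. On the two breaking bonds: C8-O4 is further along than N7-C3 at the transition state. Over the whole set, on average the three forming and breaking bonds stand at 40% of their change in bond order at the transition state.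

Next the energies, and the convention for them: barriers are counted from the reactant as the data set optimised it on its own; unless something else is named they are given in electronic energy, in the gas phase, at B3LYP-D3/TZVP. The RGD1 data set reports no path followed from this saddle point at a DFT level; it assigned the saddle point to this reaction with a trained classifier; the energies, at B3LYP-D3/TZVP, are the set's own, and the bond orders and charges are ours, at B3LYP-D3(BJ)/def2-SVP on the set's geometries. For the forward step the calculation gives a barrier of 60.4 kcal/mol in electronic energy at B3LYP-D3/TZVP in the gas phase (above the reactant as the data set optimised it on its own). Between the two sides it gives a reaction energy of -8.5 kcal/mol in electronic energy at B3LYP-D3/TZVP in the gas phase (between the molecules of the two sides, each as the data set optimised it on its own). For the way back it gives a reverse barrier in electronic energy at B3LYP-D3/TZVP in the gas phase (above the separate products, each as the data set optimised it on its own) that comes to 68.9 kcal/mol.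

That leaves the verdicts, item by item. On the new bond to nitrogen: the blind forecast of 2.05 Å for C8-N7 at the transition state was 0.10 Å too short, which counts as a hit. On the bond to oxygen: the forecast of 1.95 Å for C8-O4 was 0.14 Å too short, which counts as a hit. On the look of the saddle point: the blind forecast that the transition state would be central does not hold: this is an early transition state. On the height of the barrier: the blind forecast of 45.0 kcal/mol for the barrier in electronic energy at B3LYP-D3/TZVP in the gas phase (above the reactant as the data set optimised it on its own) was 15.4 kcal/mol too low.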